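How much does the barrier of this step differ from one level of theory to another?

Let us begin with the bonds, reading them off the step as drawn, `C[C:2]#[N+:8][N-:3]/[C:6](C)=[N:1]/c1cccnc1>>C[c:2]1[n:8][n:3][c:6](C)[n:1]1-c1cccnc1`. C2-N1 has to form, and nothing in the drawing has to break. Walk along the chain on the left: C2 carries a methyl group and is joined by a triple bond to N8, N8 is joined to N3, N3 to C6, and C6 is joined by a double bond to N1, which carries the pyridine ring. C2 and N1 are the two ends of that chain of five atoms, so the new bond closes a five-membered ring. The other bonds of the chain are redrawn with it. C6-N1 drops to a single bond, N3-C6 gains double-bond character, and C2-N8, triple on the left, ends as a bond of the ring. The plus charge on N8 and the minus charge on N3 are gone on the right. The step drawn here, read from left to right, is a ring closure of an N-imidoyl nitrile imine to a 4H-1,2,4-triazole.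

Now to your question. Any barrier we quote here is a barrier at some level, so we must keep track of which one. The saddle point and the minima on both sides were optimised at B3LYP-D3(BJ)/def2-SVP. The energies at M06-2X/6-31G(d) and at ωB97X-D/def2-TZVP are single points on those geometries. Two things are open. How far does each of these two levels shift the barrier to closing the ring? And how high is that barrier at each level? One convention for what comes: unless something else is named, an energy here is an electronic energy at B3LYP-D3(BJ)/def2-SVP in the gas phase, and a barrier is counted from the reactant at its lowest located minimum.

Take the shifts, one level after the other. Set against B3LYP-D3(BJ)/def2-SVP, M06-2X/6-31G(d)//B3LYP-D3(BJ)/def2-SVP moves the barrier, counted from the reactant at its lowest located minimum, by 0.5 kcal/mol, which counts as about the same, both in electronic energy in the gas phase. Set against B3LYP-D3(BJ)/def2-SVP, ωB97X-D/def2-TZVP//B3LYP-D3(BJ)/def2-SVP moves the barrier, counted from the reactant at its lowest located minimum, by 0.0 kcal/mol, which counts as about the same, both in electronic energy in the gas phase.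

Now the heights themselves, in the same order of levels: the barrier in electronic energy above the reactant at its lowest located minimum in the gas phase, always with the saddle point and the minima on both sides as optimised at B3LYP-D3(BJ)/def2-SVP, comes to 5.3 kcal/mol at B3LYP-D3(BJ)/def2-SVP, 5.8 kcal/mol at M06-2X/6-31G(d) and 5.3 kcal/mol at ωB97X-D/def2-TZVP.

There is one more question to ask of these levels: where does the product lie against the reactant? The geometry's own level gives a reaction energy of -49.8 kcal/mol in electronic energy between the separate, relaxed molecules of the two sides at B3LYP-D3(BJ)/def2-SVP in the gas phase. The next single point brings a reaction energy of -56.6 kcal/mol in electronic energy between the separate, relaxed molecules of the two sides at M06-2X/6-31G(d)//B3LYP-D3(BJ)/def2-SVP in the gas phase. The remaining one comes to a reaction energy of -55.8 kcal/mol in electronic energy between the separate, relaxed molecules of the two sides at ωB97X-D/def2-TZVP//B3LYP-D3(BJ)/def2-SVP in the gas phase.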